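The bonds to be made and broken in `CC(C)/[C:1](=[C:6](\C)[CH-:9][N+:5]#[C:3]C)[CH3:8]>>CC(C)[C:1](/[C:6](C)=[CH:9]\[N:5]=[CH:3]\C)=[CH2:8]` are H8-C3, which forms, and H8-C8, which breaks. The step drawn here, read from left to right, is a [1,6] shift of hydrogen from a methyl group, cis to the dipole on the far carbon of the vinyl group, to the nitrile carbon of a C-vinyl nitrile ylide, giving a 2-azatriene. In the reactant, C9 carries one hydrogen and the formal negative charge, and it is bonded to N5, which carries the formal positive charge. N5 is joined by a triple bond to C3, whose one other substituent is a methyl group. C9 is also bonded to C6, which bears a methyl group and stands in a double bond to C1. C1 bears an isopropyl group and the methyl carbon C8, one of whose three hydrogens is H8. In the product `[CH2:8]=[C:1](/[C:6](C)=[CH:9]\[N:5]=[CH:3]\C)C(C)C`, C3 bears the former H8 beside its methyl group and is joined to N5 by a double bond, and both formal charges are gone. C8 is a terminal methylene carbon: C8-C1 rises to a double bond. C1-C6 drops to a single bond, and C6-C9 rises to a double bond. On geometries from B3LYP-D3(BJ)/def2-SVP throughout: electronic energies in the gas phase, with barriers from the reactant at its lowest located minimum. From B3LYP-D3(BJ)/def2-SVP to ωB97M-V/def2-TZVP this step's barrier goes from 11.9 kcal/mol to 14.4 kcal/mol: by +2.5 kcal/mol. In its class the 166 steps computed alike have a median move of +2.8 kcal/mol; eight of ten are found in the span from +2.0 kcal/mol to +3.6 kcal/mol: this step lies inside that span. The ωB97M-V/def2-TZVP barrier of a next step computed alike is estimated from its B3LYP-D3(BJ)/def2-SVP barrier by adding the class's median, and 0.8 kcal/mol is the allowance: in eight of ten cases or more a counted step stayed within the allowance. With no median added, this step's two barriers, 11.9 kcal/mol and 14.4 kcal/mol, are 2.5 kcal/mol apart; the sum with the median is 14.7 kcal/mol, 0.3 kcal/mol the distance left: within the allowance. This step is one of the 166 steps counted.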